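On seeing `CC=O` next to `CC(C)=C(C)O`, the forecaster thought of an aldol-type attack. The whole step, with labels on the reacting atoms, is `C[CH:8]=[O:2].C[C:7](O)=[C:9](C)C>>C[C@H:8]1[O:2][C@:7](C)(O)[C:9]1(C)C`. As drawn, C9-C8 forms and C7-O2 forms. C7-C9 drops to a single bond and C8-O2 drops to a single bond. The product `C[C@H]1O[C@](C)(O)C1(C)C` holds a ring of two carbons from one reactant and a carbon and an oxygen from the other.

The forecaster reasoned that C9 would be the attacking carbon of the hydroxyl-bearing alkene and that C8 would be the carbon that receives the attack. It reasoned that positive charge would then gather on C7 and negative charge on O2. The forecaster argued that such a separation of charge would be costly with nothing around the molecules to soften it. The oxygen was therefore expected to stay close to C7, though with a gap wider than that of the carbon-carbon contact. The forecaster expected the two methyl groups on C9 to stretch the new carbon-carbon bond a little and to add to the barrier. It also reasoned that no proton shift from the hydroxyl group would be there to ease the build-up of charge. The forecaster thought that the hydroxyl group would take something off the barrier again. On the position of the transition state, the forecaster judged that the energy released would be too small to argue for an early one. It reasoned that the advanced carbon-carbon bond and the rehybridised carbons should make the transition state late.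

The RGD1 data set reports no path followed from this saddle point at a DFT level; it assigned the saddle point to this reaction with a trained classifier. The saddle point and the energies are the set's: electronic energies at B3LYP-D3/TZVP in the gas phase, each side as the set optimised it, each molecule on its own. Ours, at B3LYP-D3(BJ)/def2-SVP on the set's geometries, are the bond orders (Wiberg, IAO basis) and the IAO charges.

The reacting atoms form a ring of four atoms at the saddle point, and the carbon-carbon contact comes up for inspection at once. The optimised structure has C9-C8 at 1.74 Å at the transition state. On that distance: the forecast of 1.70 Å for C9-C8 came out 0.04 Å too short, which counts as a hit. The other closing contact of the ring appears as C7-O2 at 2.31 Å. The forecast of 2.15 Å for C7-O2 came out 0.16 Å too short.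

Bond orders say how much of each bond is there. On the two new bonds side by side: the bond order of C9-C8 at the transition state, 0.68, is larger than that of C7-O2, 0.23. Expressed as shares of the whole change, C9-C8 stands at 71% of its change in bond order at the transition state, and C7-O2 stands at 25% of its change in bond order. The two former double bonds show up as C7-C9 with a bond order of 1.09 and C8-O2 with a bond order of 1.22. As for the mean, on average the two forming bonds stand at 48% of their change in bond order. Regarding where the saddle point sits between the two sides, the blind forecast that the transition state would be late does not hold: the saddle point is central.

Now the energies. The calculation finds a reaction energy that comes to -9.1 kcal/mol. For the back reaction, opening the ring again, there is a reverse barrier of 47.1 kcal/mol above the product. In the forward direction the two reactants face a barrier above the separate reactants that comes to 38.0 kcal/mol. For this climb, the blind forecast of 36.0 kcal/mol for the barrier came out 2.0 kcal/mol too low, which counts as a hit.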